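How far does the barrier of this step shift between two kinds of calculation, and what do I allow for on a next step like it?

Here is the step as drawn: `C=C[CH:5]=[CH2:2].C=[CH:6][O:4]N>>C=C[CH:5]([CH2:2][O:4]N)[CH:6]=C`. The class of this step gathers steps that start from two molecules, drawn from a public data set and recomputed alike, in each of which, as here, a carbon-carbon bond forms, a carbon-oxygen bond forms, a carbon-oxygen bond breaks and a carbon-carbon double bond becomes a single bond. The class takes in which changing bonds share an atom and leaves out all else in a structure; in size the members go up to 10 non-hydrogen atoms.

Let us take the drawing slowly, one molecule at a time. The first molecule is butadiene. The reacting part of it is a terminal double bond between C5 and C2: C2 is a methylene end, and C5 carries one hydrogen and a vinyl group. The second molecule is a vinyl unit on oxygen. C6 carries one hydrogen and O4, and it is double-bonded to a methylene end. O4 stands between C6 and an amino group.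

Now the bonds, by their labels. Two bonds form and one breaks. C6-C5 forms and puts the vinyl unit of the second molecule on butadiene. O4-C2 forms, O4-C6 breaks, and C5-C2 drops to a single bond. At the saddle point the reacting atoms C5, C2, O4 and C6 form a ring of four atoms. In the product, C5 bears two vinyl groups, one hydrogen and C2, and C2 bears O4 with its amino group.

Counted from the separated molecules: electronic energies, gas phase, geometries from B3LYP-D3(BJ)/def2-SVP throughout. 68.8 kcal/mol at B3LYP/def2-SVP, 63.1 kcal/mol at B3LYP-D3(BJ)/def2-SVP: this step's barrier moves by -5.7 kcal/mol between the two. In its class, 179 steps computed alike, the same change comes to -6.4 kcal/mol in the median and to between -8.1 kcal/mol and -5.2 kcal/mol in eight of ten: this step lies inside that span. Take the barrier at B3LYP/def2-SVP of a next step computed alike and add the median of its class; the barrier at B3LYP-D3(BJ)/def2-SVP should lie within 1.7 kcal/mol of that: eight of ten or more of the counted steps lay inside. This step itself: 68.8 kcal/mol at B3LYP/def2-SVP against 63.1 kcal/mol at B3LYP-D3(BJ)/def2-SVP, 5.7 kcal/mol apart; with the median added 62.4 kcal/mol, 0.7 kcal/mol apart: within the allowance. This step is one of the 179 steps counted.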